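Question: for the reaction `Fc1ccc([C:7]#[N+:5][O-:6])cc1.Cl[CH:2]=[CH2:4]>>Fc1ccc([C:7]2=[N:5][O:6][CH2:4][C@@H:2]2Cl)cc1`, read the structures, then trace the path from the two reactants to the ring, and state where the transition state lies and how high the barrier is.

In `[O-:6][N+:5]#[C:7]c1ccc(F)cc1`, C7 carries a benzene ring with fluorine para to the point of attachment, and C7 is joined to N5 by a triple bond. N5 bears a formal positive charge. O6, bonded to N5, bears a formal negative charge. The chain of three atoms thus has carbon C7 at one end and oxygen O6 at the other. The second reactant, `[CH2:4]=[CH:2]Cl`, is an alkene of two carbons: C2 carries the chlorine and one hydrogen, and C4 is a methylene end with two hydrogens.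

Two bonds form. C7-C2 joins the aryl-bearing carbon to the chlorine-bearing carbon, and O6-C4 joins the oxygen to the methylene end. C2-C4 drops to a single bond. C7-N5, drawn triple on the left, is drawn double on the right, and there N5 and O6 carry no formal charge. The product, `Fc1ccc(C2=NOC[C@@H]2Cl)cc1`, holds a five-membered ring of one oxygen, one nitrogen and three carbons, with the chlorine on the ring carbon next to the carbon that bears the aryl group.

The step drawn here, read from left to right, is a 1,3-dipolar cycloaddition of a nitrile oxide to an alkene.

For the numbers on this step, what follows is electronic energy at B3LYP-D3(BJ)/def2-SVP in the gas phase, with each barrier counted from the complex of the two partners, wherever nothing else is named. As for the terms, charges are IAO charges and bond orders are Wiberg bond orders in the IAO basis.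

The pairs of atoms to look at are C7 with C2 and O6 with C4. 4% of the way along the stretch of the path in which the bonds change, the electronic energy at B3LYP-D3(BJ)/def2-SVP in the gas phase lies 10.4 kcal/mol above the complex of the two partners; C7-C2 measures 2.55 Å (bond order 0.06), O6-C4 measures 2.52 Å (0.06).

Where does the transition state lie? The transition state comes at 36% of the stretch of the path in which the bonds change.

How far have the forming bonds come there? Early or late is judged here by the bond orders: on average the two forming bonds have come 30% of their way at the transition state (early under 40%, late over 60%), which makes it early; the place on the way, in per cent of the stretch, is a second measure.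

How high does the transition state stand? The calculation finds a barrier of 17.4 kcal/mol above the complex of the two partners, in electronic energy at B3LYP-D3(BJ)/def2-SVP in the gas phase. A further level of theory gives a barrier of 19.8 kcal/mol above the complex of the two partners, in electronic energy at ωB97M-V/def2-TZVP//B3LYP-D3(BJ)/def2-SVP in the gas phase.

The bonds to look at next are again C7-C2 and O6-C4. 75% of the way along the stretch of the path in which the bonds change, the electronic energy at B3LYP-D3(BJ)/def2-SVP in the gas phase lies 4.8 kcal/mol below the complex of the two partners; C7-C2 measures 1.75 Å (bond order 0.84), O6-C4 measures 1.88 Å (0.70).

From the point at 75% of that stretch the energy has 31.6 kcal/mol yet to fall to the minimum at the product end of the path. The step as a whole comes out with a reaction energy that comes to -36.4 kcal/mol between the minima at the two ends of the path, in electronic energy at B3LYP-D3(BJ)/def2-SVP in the gas phase. This step's reaction energy is better taken from ωB97M-V/def2-TZVP, which on the same geometries gives -44.4 kcal/mol.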